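Trace the reaction `CCOC(=O)[C@@H:4]1[CH2:2][C:5](C(F)(F)F)=[N:1]1>>CCOC(=O)/[CH:4]=[N:1]\[C:5](C(F)(F)F)=[CH2:2]` along its path and say where its transition state lies.

C2-C4 breaks, and it is the one bond that the drawing marks as broken; no bond forms between atoms that were apart. The drawing also shows changes of order: C2-C5 rises to a double bond, N1-C4 rises to a double bond, and C5-N1 drops to a single bond.

The reactant `CCOC(=O)[C@@H:4]1[CH2:2][C:5](C(F)(F)F)=[N:1]1` holds a four-membered ring of three carbons and a nitrogen. In it, C4 carries the ethyl ester group and a hydrogen, C5 carries the trifluoromethyl group and is doubly bonded to N1, and C2 is a methylene group joined to both C4 and C5. The product `[CH2:2]=[C:5](/[N:1]=[CH:4]\C(=O)OCC)C(F)(F)F` is an open chain. There N1 stands between two carbons, doubly bonded to C4 and singly to C5, and C2 is a methylene end doubly bonded to C5. The atoms C4 and C2 part from each other, and each stays bonded to its other ring neighbour: C4 to N1, C2 to C5.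

The step drawn here, read from left to right, is a four-electron ring opening of a 1-azetine. The path has a single stage.

For the energies, barriers are counted from the minimum at the reactant end of the path; unless something else is named they are given in electronic energy, in the gas phase, at B3LYP-D3(BJ)/def2-SVP. For the bonds, by bond order is meant the Wiberg bond order in the IAO basis, by charge the IAO charge.

The bond to watch on the climb is C2-C4, the one that has to break. At 26% of the stretch of the path in which the bonds change the electronic energy at B3LYP-D3(BJ)/def2-SVP in the gas phase is 27.9 kcal/mol above the minimum at the reactant end of the path, with C2-C4 at 1.99 Å (bond order 0.72).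

Where does the transition state lie? The transition state lies at 39% of the stretch of the path in which the bonds change. Its shape is s-cis, with the oxygen of the carbonyl group on C4 on the same side of its bond to C4 as the forming double bond N1-C4.

How high does the saddle point stand? The calculation arrives at a barrier in electronic energy above the minimum at the reactant end of the path at B3LYP-D3(BJ)/def2-SVP in the gas phase that comes to 31.8 kcal/mol. Beside it stands a barrier in electronic energy above the minimum at the reactant end of the path at ωB97M-V/def2-TZVP//B3LYP-D3(BJ)/def2-SVP in the gas phase that comes to 35.7 kcal/mol.

How is the transition state classed by the progress of the bonds? Judged by how far the bond change has come at the transition state, 46% (under 40% early, over 60% late), the transition state is central; the per cent of the stretch says where it lies on the way, which is another measure.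

Where on the stretch is the change of C2-C4 at its midpoint? C2-C4 is half changed at 41% of the stretch of the path in which the bonds change.

Then look once more at C2-C4. At 76% of the stretch of the path in which the bonds change the electronic energy at B3LYP-D3(BJ)/def2-SVP in the gas phase is 11.5 kcal/mol above the minimum at the reactant end of the path, with C2-C4 at 2.56 Å (bond order 0.12).

The point at 76% of that stretch is not the path's end: its energy stands 16.4 kcal/mol above the minimum at the product end of the path. The step has a reaction energy of -4.9 kcal/mol in electronic energy between the minima at the two ends of the path at B3LYP-D3(BJ)/def2-SVP in the gas phase.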